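In `CS[C:1]([O:3][CH2:9][CH:6]=[C:2](C)C)=[S:4]>>CS[C:1](=[O:3])[S:4][C:2](C)(C)[CH:6]=[CH2:9]`, C1 on the left carries a methylthio group, a double bond to S4 and a single bond to O3, while C2, at the other end of the allyl unit, carries two methyl groups. The step drawn here, read from left to right, is a [3,3] rearrangement of an O-allylic thiono compound to the S-allylic thiolo compound, drawn as one step. The reactant `CS[C:1](=[S:4])[O:3][CH2:9][CH:6]=[C:2](C)C` is a dithiocarbonate in which O3 links C1 to the methylene carbon C9; C9 is bonded to C6, which bears one hydrogen, and C6 is joined to C2 by a double bond. The product `[CH2:9]=[CH:6][C:2](C)(C)[S:4][C:1](=[O:3])SC` is a dithiocarbonate as well, with O3 as a carbonyl oxygen on C1 and S4 as the sulfur bridging C1 and C2. In the product C2 is bonded to S4 and to C6, and C6 carries the terminal methylene carbon C9 through a double bond. The new bond S4-C2 forms and O3-C9 breaks. C1-O3 rises to a double bond and S4-C1 drops to a single bond. C9-C6 rises to a double bond and C6-C2 drops to a single bond. The allyl unit is attached through C9 to oxygen on the left and through C2, the carbon with the two methyl groups, to sulfur on the right. By reaction energy is meant the difference between the reactant and the product, each at its lowest located minimum; all energies are electronic energies in the gas phase; one set of geometries, optimised at B3LYP-D3(BJ)/def2-SVP, serves both levels. From B3LYP-D3(BJ)/def2-SVP to ωB97M-V/def2-TZVP this step's reaction energy goes from -7.9 kcal/mol to -9.2 kcal/mol; that is a shift of -1.3 kcal/mol. In this class, with 344 steps counted, the median shift is -1.3 kcal/mol, with eight of ten between -1.9 kcal/mol and -0.8 kcal/mol; this step, one of those counted, lies inside that span. With a further step of this class in hand, the reaction energy at ωB97M-V/def2-TZVP is estimated as the one at B3LYP-D3(BJ)/def2-SVP less 1.3 kcal/mol, give or take 0.6 kcal/mol, as far as that span reaches from the median; what the margin covers is the shift's spread among the counted steps, not the error of either level. Worked on this step, -7.9 kcal/mol less 1.3 kcal/mol makes -9.2 kcal/mol: the value at ωB97M-V/def2-TZVP, to the tenth.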